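`C=C/[N:4]=[CH:3]\[C:9](N)=O`

Note to self: keep the labels straight on this one. C3 carries one hydrogen and C9, and C9 is the carbonyl carbon of an amide, with an oxygen and an amino group on it. N4 carries a vinyl group and is joined to C3 by a double bond. C9 sits one atom away from N4, with C3 between them. Here is the step as drawn: `C=C/[N:4]=[CH:3]\[C:9](N)=O>>[H]/[C-:3]=[N+:4](/C=C)[C:9](N)=O`. C9-C3 breaks and C9-N4 forms. N4 keeps its vinyl group, C3 keeps its hydrogen, and the oxygen and the amino group stay on C9. On the right-hand side C3 is drawn with a negative formal charge and N4 with a positive one, and the two are still joined by a double bond.

From these structures one would expect C9 to slide across the carbon-nitrogen bond through a bridged arrangement, partly bonded to C3 and N4 at once. The forecaster reasoned that a single orbital on C9 would have to hold two partial bonds while the pi system was disrupted. It thought the product side would lie well uphill and that the barrier would mostly reflect that cost. The forecaster judged that a step this uphill should have a late transition state, with C9 already close to N4. It reasoned that C9-C3 and C9-N4 would be coupled and would change together. It expected a single continuous stage with no intermediate plateau.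

Now the calculation. For everything that comes next, barriers are counted from the minimum at the reactant end of the path; unless something else is named they are given in electronic energy, in the gas phase, at B3LYP-D3(BJ)/def2-SVP. For the bonds, the bond orders are of Wiberg's kind, in the IAO basis.

The atoms to watch are C9, N4 and C3. 3% into the stretch of the path in which the bonds change, the electronic energy at B3LYP-D3(BJ)/def2-SVP in the gas phase stands at 39.8 kcal/mol above the minimum at the reactant end of the path; C9-N4 is 2.28 Å long (bond order 0.05), C9-C3 is 1.64 Å long (0.88).

How high does the path go? The climb comes out as a 96.4 kcal/mol barrier in electronic energy above the minimum at the reactant end of the path at B3LYP-D3(BJ)/def2-SVP in the gas phase. Next to it stands a 92.0 kcal/mol barrier in electronic energy above the minimum at the reactant end of the path at ωB97M-V/def2-TZVP//B3LYP-D3(BJ)/def2-SVP in the gas phase. On the height, the blind forecast of 60.0 kcal/mol for the barrier in electronic energy above the minimum at the reactant end of the path at B3LYP-D3(BJ)/def2-SVP in the gas phase came out 36.4 kcal/mol too low.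

Where does the transition state lie? The transition state comes at 56% of the stretch of the path in which the bonds change. The blind forecast that the transition state would be late does not hold: judged by how far the bond changes have come, the transition state is central.

Then the two changing bonds, C9-C3 and C9-N4, each taken on its own. C9-C3 reaches half of its change at 42% of the stretch of the path in which the bonds change, and C9-N4 reaches half of its change at 65% of that stretch. At the transition state, C9-C3 is further along than C9-N4. Regarding the sequence of those two bonds, the blind forecast that the two bonds would change together along the path has the numbers leaning against it: they put C9-C3 ahead of C9-N4, though not by enough on every measure for a firm call. The forecast that the path would run in one stage holds: the path runs in one stage.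

The same three atoms again, C9 with N4 and C3. 75% into the stretch of the path in which the bonds change, the electronic energy at B3LYP-D3(BJ)/def2-SVP in the gas phase stands at 86.6 kcal/mol above the minimum at the reactant end of the path; C9-N4 is 1.81 Å long (bond order 0.59), C9-C3 is 2.27 Å long (0.13). At 75% of that stretch the path is not yet at its end: the energy there lies 45.3 kcal/mol above the minimum at the product end of the path. The calculation gives a reaction energy in electronic energy between the minima at the two ends of the path at B3LYP-D3(BJ)/def2-SVP in the gas phase that comes to 41.3 kcal/mol.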